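I read the structure before anything else. My starting material is `C=C(/C=C\C)C[Si](C)(C)C`, and with labels it is `C[Si](C)(C)C[C:7](=[CH2:2])/[CH:5]=[CH:8]\[CH3:4]`. C7 carries three things: the methylene end C2 by a double bond, the carbon C5 by a single bond, and a methylene group that leads to the trimethylsilyl group. C5 is double-bonded to C8. C8 carries the methyl carbon C4, and H4 is one of the hydrogens on C4. The silicon itself touches none of the reacting atoms. It sits one carbon away from C7.

Now the product, `C[Si](C)(C)C/[C:7]([CH3:2])=[CH:5]/[CH:8]=[CH2:4]`. H4 has left C4 and stands on C2. I commit to that as the core event. H4-C4 breaks. H4-C2 forms. One bond to hydrogen on each side of the ledger.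

The carbon chain has to pay for this. I walk along it. C7-C2 drops to a single bond, and C2 becomes a methyl group. C5-C7 rises to a double bond. C8-C5 drops to a single bond. C4-C8 rises to a double bond, and C4 becomes the new methylene end. The chain is still a diene in which each double bond has moved along by one position. The silyl-bearing methylene group stays on C7 throughout.

That is the step: a hydrogen passed from one end of a five-carbon chain to the other, in a single saddle point. The saddle point and the minima on both sides were optimised at B3LYP-D3(BJ)/def2-SVP, in the gas phase. Every other level is a single point on those structures.

What is open? How high is the barrier at the level of the geometries? What does each other level make of the same saddle point? By how much does each one differ from the starting level?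

I need a convention before I touch an energy: barriers are counted from the reactant at its lowest located minimum; unless something else is named they are given in electronic energy, in the gas phase, at B3LYP-D3(BJ)/def2-SVP.

Barriers come next, level by level. In the calculation, the barrier in electronic energy above the reactant at its lowest located minimum in the gas phase, always with the saddle point and the minima on both sides as optimised at B3LYP-D3(BJ)/def2-SVP, comes to 32.7 kcal/mol at B3LYP-D3(BJ)/def2-SVP, 34.4 kcal/mol at B3LYP-D3(BJ)/6-31G(d), 36.9 kcal/mol at ωB97M-V/def2-TZVP and 35.2 kcal/mol at ωB97X-D/def2-SVP.

The reaction energies get their own turn. The optimisation level yields a reaction energy in electronic energy between the separate, relaxed molecules of the two sides at B3LYP-D3(BJ)/def2-SVP in the gas phase that comes to -3.2 kcal/mol. With the other basis set I find a reaction energy in electronic energy between the separate, relaxed molecules of the two sides at B3LYP-D3(BJ)/6-31G(d)//B3LYP-D3(BJ)/def2-SVP in the gas phase that comes to -2.6 kcal/mol. Next stands a reaction energy in electronic energy between the separate, relaxed molecules of the two sides at ωB97M-V/def2-TZVP//B3LYP-D3(BJ)/def2-SVP in the gas phase that comes to -2.3 kcal/mol. The remaining level has a reaction energy in electronic energy between the separate, relaxed molecules of the two sides at ωB97X-D/def2-SVP//B3LYP-D3(BJ)/def2-SVP in the gas phase that comes to -2.3 kcal/mol.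

Now the shifts in the barrier, in the same order. In electronic energy in the gas phase, the change from B3LYP-D3(BJ)/def2-SVP to B3LYP-D3(BJ)/6-31G(d)//B3LYP-D3(BJ)/def2-SVP raises the barrier, counted from the reactant at its lowest located minimum, by 1.7 kcal/mol. In electronic energy in the gas phase, the change from B3LYP-D3(BJ)/def2-SVP to ωB97M-V/def2-TZVP//B3LYP-D3(BJ)/def2-SVP raises the barrier, counted from the reactant at its lowest located minimum, by 4.3 kcal/mol. In electronic energy in the gas phase, the change from B3LYP-D3(BJ)/def2-SVP to ωB97X-D/def2-SVP//B3LYP-D3(BJ)/def2-SVP raises the barrier, counted from the reactant at its lowest located minimum, by 2.5 kcal/mol.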